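Which bonds have to be made and broken in `COC(OC)[C:7](=[CH2:3])[N-:2][N+:9]#[C:4]c1ccccc1>>COC(OC)[C:7]1=[N:2][N:9]=[C:4](c2ccccc2)[CH2:3]1`?

As drawn, from left to right, this step is a 1,5-electrocyclisation of an N-vinyl nitrile imine.

One bond has to be made: C4-C3, which joins the carbon at one end of the nitrile imine unit to the methylene end of the vinyl group. No bond has to be broken. The other drawn changes are changes of bond order. The triple bond C4-N9 becomes a double bond, C7-C3 drops to a single bond, and N2-C7 rises to a double bond.

What sits at these atoms in the reactant? C3 is a terminal carbon with two hydrogens, and its only bond to a heavy atom is the double bond to C7. C7 carries a dimethoxymethyl group, a carbon with two methoxy groups and one hydrogen, and it is also bonded to N2. N2 bears the formal negative charge and has no substituent beyond C7 and N9. N9 bears the formal positive charge and stands between N2 and C4. C4 carries a phenyl group. Read along the chain, the five atoms run C3, C7, N2, N9, C4, with a carbon at each end.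

Which groups lie outside the bond changes? The phenyl ring and the two methoxy groups keep all their own bonds as drawn.

What is new in the product? The new bond C4-C3 closes a five-membered ring holding two adjacent nitrogens. C3 is now a ring methylene, and the molecule bears no formal charge.

Electronic energies in the gas phase, barriers from the reactant at its lowest located minimum; both levels on geometries from B3LYP-D3(BJ)/def2-SVP.

The barrier of this step: 17.5 kcal/mol at B3LYP-D3(BJ)/def2-SVP; 13.7 kcal/mol at ωB97M-V/def2-TZVP; the move, -3.8 kcal/mol.

For that change the class's median is -3.4 kcal/mol over 100 steps computed alike; eight of ten lie between -4.6 kcal/mol and -2.9 kcal/mol; this step lies inside that span.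

A next step of this class computed alike: its barrier at B3LYP-D3(BJ)/def2-SVP plus the class's median, give or take 1.2 kcal/mol, is what to expect at ωB97M-V/def2-TZVP: it held in eight of ten or more of these steps.

For this step too the sum came within the allowance: 14.1 kcal/mol, 0.4 kcal/mol from its barrier at ωB97M-V/def2-TZVP; taken as it is, the barrier at B3LYP-D3(BJ)/def2-SVP misses that at ωB97M-V/def2-TZVP by 3.8 kcal/mol; this step is itself among the 100 steps counted.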